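`[H]/N=[C:4]1/[C@@H]2C[C@@H]2[CH2:5][O:6]1`

C4-H5 has to be made, C5-H5 and C4-O6 have to be broken, and O6-C5 has to become a double bond in this step: `[H]/N=[C:4]1/[C@@H]2C[C@@H]2[CH2:5][O:6]1>>[H]/N=[CH:4]/[C@@H]1C[C@@H]1[CH:5]=[O:6]`. A carbon-hydrogen bond forms, a carbon-hydrogen bond breaks, a carbon-oxygen bond breaks and a carbon-oxygen single bond becomes a double bond: this pattern the step shares with the other members of its class, steps that start from one molecule, all from two public data sets, all recomputed alike. Of a structure only the changing bonds, and which of them have an atom in common, decide on membership; 9 non-hydrogen atoms is the largest member's size. Take the reactant ring by ring. It is a bicycle: a five-membered ring made of C4, O6, C5 and two carbons that it shares with a three-membered ring, whose third corner is a methylene group. C4 is bonded to one of those shared carbons and to O6, and it carries a doubly bonded nitrogen with one hydrogen on it. C5 is bonded to the other shared carbon and to O6, and it is a methylene carbon bearing H5 and one further hydrogen. H5 has to cross from C5 to C4, and at the saddle point the reacting atoms C4, H5, C5 and O6 form a ring of four atoms. The five-membered ring is gone in the product. New there are two open groups on neighbouring carbons of the three-membered ring: C4 is now an imine carbon bearing the former H5, and C5 is an aldehyde carbon with one hydrogen and a double bond to O6. Electronic energies in the gas phase, barriers from the minimum at the reactant end of the path; both levels on geometries from B3LYP-D3(BJ)/def2-SVP. Between B3LYP-D3(BJ)/def2-SVP and ωB97M-V/def2-TZVP this step's barrier moves by +1.7 kcal/mol: from 91.3 kcal/mol to 93.0 kcal/mol. Over 64 steps of the class, computed alike, that change has a median of +2.5 kcal/mol; its middle eight tenths run from +1.3 kcal/mol to +4.9 kcal/mol: this step lies inside that span. For a next step of this class computed alike, add the class's median to its barrier at B3LYP-D3(BJ)/def2-SVP and allow 2.4 kcal/mol either way for the barrier at ωB97M-V/def2-TZVP: in the class itself that held for eight of ten or more of the steps. Taken as it is, this step's barrier at B3LYP-D3(BJ)/def2-SVP misses the one at ωB97M-V/def2-TZVP by 1.7 kcal/mol; with the median added it reads 93.8 kcal/mol and misses by 0.8 kcal/mol: within the allowance. This step belongs to the 64 steps counted.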